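`C=C/[CH:7]=[N+:4](/C)[O-:5].N#CC[CH:2]=[CH2:6]`

Two bonds have to be made in this cycloaddition, C7-C6 and O5-C2, and none is broken outright. The partners are `C=C/[CH:7]=[N+:4](/C)[O-:5]`, in which C7 is doubly bonded to the positively charged N4 and N4 carries the negatively charged O5, and `N#CC[CH:2]=[CH2:6]`, whose terminal alkene C6-C2 bears a cyanomethyl group on C2. The product `C=C[C@@H:7]1[N:4](C)[O:5][C@@H:2](CC#N)[CH2:6]1` is a ring of five atoms as drawn, containing C7, N4, O5, C2 and C6. In it C7-N4 drops to a single bond, and C6-C2 drops to a single bond as well. The vinyl group on C7, the methyl group on N4 and the cyano group take no part in the list of changing bonds.

In the calculation the reacting atoms form a ring of five atoms at the transition state, and the arrangement is endo. The drawn structures leave several matters open. Where along the path does the transition state lie? How far has each of the two new bonds come there? Do the bonds change in a single sweep, or is there a pause between them? And how high is the barrier?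

Two conventions are needed to follow the path. For the energies, unless something else is named, an energy here is an electronic energy at B3LYP-D3(BJ)/def2-SVP in the gas phase, and a barrier is counted from the complex of the two partners. For the bonds, by bond order is meant the Wiberg bond order in the IAO basis.

The place to begin is the reactant end of the path, where the quantities of interest are the two distances between the partners, carbon to carbon and oxygen to carbon. The computed path shows that at 2% of the stretch of the path in which the bonds change the electronic energy at B3LYP-D3(BJ)/def2-SVP in the gas phase is 5.5 kcal/mol above the complex of the two partners, with C7-C6 at 2.73 Å (bond order 0.05), O5-C2 at 2.50 Å (0.06).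

The next thing to look at is the top of the profile, with the same two contacts in view. There, at 53% of that stretch the energy is 19.7 kcal/mol, with C7-C6 at 2.13 Å (bond order 0.43), O5-C2 at 2.03 Å (0.40). On its location, the transition state comes at 53% of the stretch of the path in which the bonds change, and judged by how far the bond changes have come, the transition state is central.

What of the relative progress of the two new bonds at that point? The bond orders indicate that C7-C6 and O5-C2 are about equally far along at the transition state. The midpoints of the two changes can be placed individually: C7-C6 reaches half of its change at 56% of the stretch of the path in which the bonds change, and O5-C2 reaches half of its change at 59% of that stretch. As to the overall form of the path, along the path the bonds change in one stage.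

There remains the height of the barrier. The path's own level yields a 19.7 kcal/mol barrier in electronic energy above the complex of the two partners at B3LYP-D3(BJ)/def2-SVP in the gas phase. A single-point evaluation on the same geometries gives a 21.8 kcal/mol barrier in electronic energy above the complex of the two partners at ωB97M-V/def2-TZVP//B3LYP-D3(BJ)/def2-SVP in the gas phase.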